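The forecaster thought at once of a carbene insertion run backwards. What do the drawn structures say on their own? The reactant `C[C@@H]1[C@]2(C)[CH2:5][C@@H:1]2[O:9]1` holds a three-membered carbon ring fused to a four-membered ring that contains O9. C1 belongs to both rings, is bonded to O9 and carries H1. C5 is the methylene corner of the three-membered ring. In the product `C[C@@H]1C(C)([CH3:5])[C-:1]=[O+:9]1` the small ring is gone. C1-C5 breaks, C1-H1 breaks, and C5-H1 forms, so that C5 ends as a methyl group on the quaternary carbon. C1 is left with two neighbours only, drawn with a negative formal charge beside a positively charged O9.

How high should the climb be? The forecaster reasoned that two strong bonds would have to be given up while only one is made. It reasoned that a divalent carbon should lie above the closed-shell bicyclic ether, even with the oxygen next to it. The forecaster argued that the insertion direction would itself cost something, and that the step asked for should carry the energy difference of the two ends on top. From this it guessed its barrier.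

Where should the saddle point lie? The forecaster held that a step ending in a species of higher energy should have a late transition state. It pictured H1 bridging the two carbons, and it expected the hydrogen to be closer to C5 than to C1. Its two guessed lengths were expected to show that.

What has to be known to test this? The geometry comes before anything else. C1, C5 and H1 are the reacting atoms, and they make up a ring of three at the saddle point. At the outset the calculation gives a C1-H1 distance of 1.09 Å at the reactant end of the path and a C1-C5 distance of 1.50 Å. At the saddle point it gives 1.37 Å for C5-H1 and 1.31 Å for C1-H1 and 1.93 Å for C1-C5 at the transition state. On which carbon holds the hydrogen closer: C1-H1 at the transition state, 1.31 Å, is shorter than C5-H1, 1.37 Å. The forecaster's guess that the hydrogen would be closer to C5 does not hold. At the far end the calculation gives a C5-H1 distance of 1.10 Å at the product end of the path.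

Lengths alone do not say how far a bond has changed, and a second measure is needed. For what comes next, by bond order is meant the Wiberg bond order in the IAO basis, by charge the IAO charge, at B3LYP-D3(BJ)/def2-SVP. The calculation gives a bond order of 0.40 for C5-H1 at the transition state and a bond order of 0.53 for C1-H1. For the two bonds that C1 gives up, the bond order of C1-H1 at the transition state, 0.53, and that of C1-C5, 0.52, are about the same. Counted as shares of the whole change, C5-H1 has made 41% of its change in bond order at the transition state, C1-H1 has made 44% of its change in bond order and C1-C5 has made 47% of its change in bond order. As an average, the three forming and breaking bonds have made 44% of their change in bond order on average. The calculation also gives a synchronicity of 0.96 at the transition state, and the path runs in one stage. What of the link from C1 to the oxygen? There the calculation finds a bond order of 1.12 for O9-C1 at the transition state.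

Does charge move with the hydrogen? The calculation puts C1 with a charge of 0.08 e at the reactant end of the path and then C1 with a charge of -0.06 e at the transition state. For the migrating atom it gives H1 with a charge of 0.13 e at the reactant end of the path and H1 with a charge of 0.18 e at the transition state.

Now the energies can be asked for, and a convention has to be fixed: the level is M06-2X/def2-TZVP//B3LYP-D3(BJ)/def2-SVP in the gas phase and the energies are given in electronic energy, unless something else is named; a barrier is counted from the minimum at the reactant end of the path. The calculation gives a barrier of 56.6 kcal/mol in electronic energy above the minimum at the reactant end of the path at M06-2X/def2-TZVP//B3LYP-D3(BJ)/def2-SVP in the gas phase. For the two ends it gives a reaction energy of 29.3 kcal/mol in electronic energy between the minima at the two ends of the path at M06-2X/def2-TZVP//B3LYP-D3(BJ)/def2-SVP in the gas phase.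

The guesses can now be taken one at a time. On the height of the climb: the blind forecast of 40.0 kcal/mol for the barrier in electronic energy above the minimum at the reactant end of the path at M06-2X/def2-TZVP//B3LYP-D3(BJ)/def2-SVP in the gas phase came out 16.6 kcal/mol too low. On the place of the saddle point along the path: the blind forecast that the transition state would be late does not hold: the saddle point is central. On the new bond to hydrogen: the blind forecast of 1.30 Å for C5-H1 at the transition state came out 0.07 Å too short, which counts as a hit. On the old one: the forecast of 1.40 Å for C1-H1 came out 0.09 Å too long, which counts as a hit.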